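Let us start with what stands on the board, `C[C:6](/[N:3]=[C:1](/C)N)=[C:4](C)C`. C1 carries a methyl group and an amino group and is doubly bonded to N3. N3 is singly bonded to C6, which has a methyl group of its own and a double bond to C4. C4 holds two methyl groups. So we have a chain of four atoms, C1, N3, C6, C4, with two double bonds and a single bond in the middle, and every carbon of it bears substituents.

Now the product, `C[C:6]1=[N:3][C:1](C)(N)[C:4]1(C)C`. C1-C4 forms, so the two ends of the chain are joined. C6-C4 drops to a single bond, C6-N3 rises to a double bond, and C1-N3 drops to a single bond. At the saddle point the reacting atoms form a ring of four atoms. In the product C1 still has its methyl and amino groups, and its new neighbour C4 keeps both methyl groups.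

The geometries, the saddle point's and those of the two minima beside it, were optimised at B3LYP-D3(BJ)/def2-SVP in the gas phase; the other levels are single points on them. What do we want to know? How high is the climb to this saddle point, and by how much does the number move when we change the level?

We fix our convention before any energy goes on the board: unless something else is named, an energy here is an electronic energy at B3LYP-D3(BJ)/def2-SVP in the gas phase, and a barrier is counted from the minimum at the reactant end of the path.

For the barrier, the calculation tells us that on the geometries optimised at B3LYP-D3(BJ)/def2-SVP, the saddle point's and those of the minima on both sides, the barrier in electronic energy above the minimum at the reactant end of the path in the gas phase comes to 55.1 kcal/mol at B3LYP/def2-SVP, 53.9 kcal/mol at ωB97M-V/def2-TZVP and 54.1 kcal/mol at B3LYP-D3(BJ)/def2-SVP.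

Next we ask where the product ends up relative to the open chain. With the geometry's own level the calculation gives a reaction energy of 15.2 kcal/mol in electronic energy between the minima at the two ends of the path at B3LYP-D3(BJ)/def2-SVP in the gas phase. The same functional taken bare gives a reaction energy of 16.2 kcal/mol in electronic energy between the minima at the two ends of the path at B3LYP/def2-SVP//B3LYP-D3(BJ)/def2-SVP in the gas phase. The other functional gives a reaction energy of 9.6 kcal/mol in electronic energy between the minima at the two ends of the path at ωB97M-V/def2-TZVP//B3LYP-D3(BJ)/def2-SVP in the gas phase.

Now we come to the shifts in the barrier, in the same order of levels. By the calculation, going from B3LYP-D3(BJ)/def2-SVP to B3LYP/def2-SVP//B3LYP-D3(BJ)/def2-SVP, in electronic energy in the gas phase, raises the barrier, counted from the minimum at the reactant end of the path, by 1.1 kcal/mol. And for the other functional, going from B3LYP-D3(BJ)/def2-SVP to ωB97M-V/def2-TZVP//B3LYP-D3(BJ)/def2-SVP, in electronic energy in the gas phase, moves the barrier, counted from the minimum at the reactant end of the path, by 0.2 kcal/mol, which counts as about the same.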